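Two open-chain reactants, `C/[N:6]=[C:8](\C)[C:2](N)=[C:4]=O` and `C/[N:6]=[C:8](\C)[CH:2]=[C:4]=O`, differ in one group, which sits on C2: an amino group in the amino member, a hydrogen atom in the hydrogen member. C2 is double-bonded to C4, the central carbon of a ketene unit, and C4 is double-bonded to oxygen. On its other side C2 is joined to C8, an imine carbon that bears a methyl group and is double-bonded to N6, and N6 bears a methyl group too. In the step N6-C4 forms and closes a ring of four atoms: N6, C4, C2 and C8. C2-C4 drops to a single bond, C2-C8 rises to a double bond, and C8-N6 drops to a single bond. The varied group stands directly on a reacting atom, next to C4, where the new bond ends.

From the structures one would expect the amino group to push electron density along the cumulene toward the oxygen. The forecaster reasoned that this push would stabilise the open reactant (a mistaken premise, since lone-pair donors such as an amino group destabilise ketenes) and leave C4 a less hungry electrophile. The forecaster argued that a donor on C2 would work against the negative charge expected to gather on the carbon-oxygen fragment as N6 approaches C4. The closure should twist the amino group partly out of conjugation at the transition state. The forecaster expected the hydrogen member to have the lower barrier, and it guessed a definite size for the gap between the two.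

Unless something else is named, an energy here is an electronic energy at ωB97M-V/def2-TZVP on geometries from B3LYP-D3(BJ)/def2-SVP in the gas phase, and a barrier is counted from the minimum at the reactant end of the path. The blind forecast that the hydrogen member would have the lower barrier does not hold: the barrier in electronic energy above the minimum at the reactant end of the path at ωB97M-V/def2-TZVP//B3LYP-D3(BJ)/def2-SVP in the gas phase for the hydrogen member, 15.1 kcal/mol, is higher than that for the amino member, 10.8 kcal/mol. On the size of the gap, the blind forecast of 3.0 kcal/mol for the gap by which the hydrogen member would lie below the other, both barriers taken in electronic energy above the minimum at the reactant end of the path at ωB97M-V/def2-TZVP//B3LYP-D3(BJ)/def2-SVP in the gas phase, came out 7.3 kcal/mol too large. With the one group changed at C2, the barrier in electronic energy above the minimum at the reactant end of the path at ωB97M-V/def2-TZVP//B3LYP-D3(BJ)/def2-SVP in the gas phase of the amino member lies 4.3 kcal/mol below that of the hydrogen member.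

Attention now turns to the saddle point of each member and to the bond that closes the ring. The two saddle points show N6-C4 at 1.91 Å at the transition state of the amino member and N6-C4 at 1.88 Å at the transition state of the hydrogen member. A word on how far the bonds have come needs a convention: the bond orders are of Wiberg's kind, in the IAO basis, at B3LYP-D3(BJ)/def2-SVP. The transition state is central in both members.

The step ends at the four-membered rings `C[C:8]1=[C:2](N)[C:4](=O)[N:6]1C` and `C[C:8]1=[CH:2][C:4](=O)[N:6]1C`. Each keeps its group on C2, with C4 now a ring carbonyl carbon. The reaction energy in electronic energy between the minima at the two ends of the path at ωB97M-V/def2-TZVP//B3LYP-D3(BJ)/def2-SVP in the gas phase for the amino member, -2.7 kcal/mol, is lower than that for the hydrogen member, 3.6 kcal/mol.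

The geometry calculation itself supplies a second pair of barriers. It has a 9.1 kcal/mol barrier in electronic energy above the minimum at the reactant end of the path at B3LYP-D3(BJ)/def2-SVP in the gas phase for the amino member. Beside that stands a 13.5 kcal/mol barrier in electronic energy above the minimum at the reactant end of the path at B3LYP-D3(BJ)/def2-SVP in the gas phase for the hydrogen member.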